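Bond bookkeeping for `C[N+:1]([C-:5](C1OCCO1)[CH:3]=[CH2:4])=[CH2:7]>>C[N:1]1[C:5](C2OCCO2)=[CH:3][CH2:4][CH2:7]1`: C7-C4 forms, and it is the one new bond in the drawing. Going left to right, N1-C7 drops to a single bond, C3-C4 drops to a single bond, and C5-C3 rises to a double bond. The drawing shows no bond that breaks outright.

Now the groups, read off the reactant. N1 carries the formal plus charge, a methyl group, a double bond to the methylene carbon C7 and a single bond to C5. C5 carries the formal minus charge and holds two groups: the vinyl group made of C3 and C4, and the dioxolane ring, attached through the ring carbon between its two oxygens. C7 and C4 are both methylene ends, C7 on N1 and C4 on C3, so the chain closes on itself when they join. The product is drawn with a five-membered ring that holds the nitrogen, with the methyl group still on that nitrogen. The dioxolane, a second five-membered ring, hangs on the ring carbon that bears the double bond.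

As drawn, from left to right, this step is a 1,5-electrocyclisation of a C-vinyl azomethine ylide.

Open points for me: how far apart are C7 and C4 at the saddle point? How far has the new bond come there? What has happened to the other bonds of the chain? Does the charge on either methylene end shift on the way up? How high is the barrier, and where does the step end?

Terms for these notes: by bond order is meant the Wiberg bond order in the IAO basis, by charge the IAO charge, at B3LYP-D3(BJ)/def2-SVP.

Distance comes next. The optimised structure has a C7-C4 distance of 2.44 Å at the transition state, and the path ends with a C7-C4 distance of 1.54 Å at the product end of the path.

How far is that in bond order? The saddle structure shows a bond order of 0.45 for C7-C4 at the transition state, and C7-C4 stands at 33% of its change in bond order.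

And the other bonds of the chain? That structure carries a bond order of 1.47 for C5-C3, a bond order of 1.29 for N1-C7 and a bond order of 1.45 for C3-C4.

Now the methylene ends, each taken on its own. One of them appears as C7 with a charge of -0.30 e at the reactant end of the path and C7 with a charge of -0.26 e at the transition state. The other appears as C4 with a charge of -0.36 e at the reactant end of the path and C4 with a charge of -0.35 e at the transition state.

Where on the path does all this stand? The saddle point is early, and the path has a single stage.

Energies now: the level is ωB97M-V/def2-TZVP//B3LYP-D3(BJ)/def2-SVP in the gas phase and the energies are given in electronic energy, unless something else is named; a barrier is counted from the reactant at its lowest located minimum. The climb comes out as a barrier in electronic energy above the reactant at its lowest located minimum at ωB97M-V/def2-TZVP//B3LYP-D3(BJ)/def2-SVP in the gas phase that comes to 7.7 kcal/mol.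

For the end of the step, the calculation has a reaction energy in electronic energy between the separate, relaxed molecules of the two sides at ωB97M-V/def2-TZVP//B3LYP-D3(BJ)/def2-SVP in the gas phase that comes to -47.6 kcal/mol.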